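One group sets this reactant, `[CH2:5]=[CH:9]/[CH:3]=[CH:2]\[C:7](=[CH2:1])Oc1ccccc1`, apart from a bare chain: a phenoxy group, held through its oxygen on C7. C7 is the second carbon of an open chain of six carbons, and it carries no hydrogen. Its neighbours in the chain are C1, a methylene end, and C2, which bears one hydrogen. From C2 the chain runs on through C3 and C9, each with one hydrogen, to C5, the other methylene end. Three double bonds alternate along this chain: between C1 and C7, between C2 and C3, and between C9 and C5. The middle one is drawn cis, with C7 and C9 on the same side of it.

The labelled reaction is `c1ccc(O[C:7](/[CH:2]=[CH:3]\[CH:9]=[CH2:5])=[CH2:1])cc1>>c1ccc(O[C:7]2=[CH:2][CH:3]=[CH:9][CH2:5][CH2:1]2)cc1`. The two methylene ends are the atoms that meet. C5-C1 forms, joining the ends of the chain, and this is the one new bond of the step; no bond breaks. In the same step C7-C1, C3-C2 and C5-C9 each drop to a single bond, while C2-C7 and C9-C3 each rise to a double bond.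

The product, `[CH:3]1=[CH:9][CH2:5][CH2:1][C:7](Oc2ccccc2)=[CH:2]1`, is a cyclohexadiene: a six-membered carbon ring with two conjugated double bonds. The phenoxy group stays on C7, now a ring carbon flanked by C1 and C2, and its phenyl ring is unchanged as drawn. C1 and C5 are now neighbouring methylene groups of the ring, and C2, C3 and C9 each still bear one hydrogen.

For this reaction's class there is a card, counted over 39 reactions that we computed ourselves; as drawn, each is a 6 pi electrocyclic ring closure, and each has a path that joins its two ends; all of them start from a 2-substituted hexatriene. Energies are electronic energies at ωB97M-V/def2-TZVP//B3LYP-D3(BJ)/def2-SVP in the gas phase; a barrier counts from the minimum at the reactant end of the path. Eight of ten barriers of the card lie between 21.2 kcal/mol and 24.1 kcal/mol; the median is 22.8 kcal/mol. Tried on its own members, each left out in turn, the median of the others misses the calculated barrier by 1.0 kcal/mol on the mean; 90% of these estimates lie within two kcal/mol. The card's estimate for this reaction, made without it, comes to 22.8 kcal/mol. Computed for this reaction itself, the barrier is 23.3 kcal/mol. Against the card's middle eight tenths this barrier lies inside the span. The estimate came out 0.5 kcal/mol too low, a miss about as large as the card's mean error of 1.0 kcal/mol. At the saddle point, for C5-C1 eight of ten of the card's reactions have 2.27 Å to 2.29 Å, the card estimates 2.28 Å, and the calculation gives 2.27 Å. By how far its bonds have changed, this is a central transition state.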